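Start with the drawn structures. The diene `[CH2:6]=[CH:8][CH:3]=[CH2:7]` has nothing but hydrogens on its four carbons, with methylene ends at C6 and C7. The partner `[CH2:4]=[CH:5][N+](=O)[O-]` carries a nitro group on C5, and its other alkene carbon, C4, is a plain methylene. To reach `O=[N+]([O-])[C@@H:5]1[CH2:7][CH:3]=[CH:8][CH2:6][CH2:4]1`, C6-C4 forms and C7-C5 forms. C8-C3 rises to a double bond, while C6-C8, C3-C7 and C4-C5 each drop to a single bond. The reacting atoms make a ring of six at the transition state, and the path treated is the exo one.

The forecaster reasoned that the nitro group pulls electrons from the alkene and should bring the climb below that of a plain alkene partner. It reasoned that turning two pi bonds into two sigma bonds should release a good deal of energy, and that losing the conjugation of the nitro group with the alkene should trim this somewhat.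

One convention comes before any energy: unless something else is named, an energy here is an electronic energy at ωB97M-V/def2-TZVP on geometries from B3LYP-D3(BJ)/def2-SVP in the gas phase, and a barrier is counted from the separated molecules. For this saddle point the calculation gives a 15.6 kcal/mol barrier in electronic energy above the separated molecules at ωB97M-V/def2-TZVP//B3LYP-D3(BJ)/def2-SVP in the gas phase. On the height of the climb, the blind forecast of 13.0 kcal/mol for the barrier in electronic energy above the separated molecules at ωB97M-V/def2-TZVP//B3LYP-D3(BJ)/def2-SVP in the gas phase lies 2.6 kcal/mol under the calculated value. The product side is fixed by a reaction energy in electronic energy between the separate, relaxed molecules of the two sides at ωB97M-V/def2-TZVP//B3LYP-D3(BJ)/def2-SVP in the gas phase that comes to -50.6 kcal/mol. The blind forecast of -40.0 kcal/mol for the reaction energy in electronic energy between the separate, relaxed molecules of the two sides at ωB97M-V/def2-TZVP//B3LYP-D3(BJ)/def2-SVP in the gas phase lies 10.6 kcal/mol over the calculated value.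

That same saddle point can be quoted in other kinds of energy. With vibrations in their ground state included, the result is a 17.9 kcal/mol barrier in electronic energy with zero-point energy above the separated molecules at ωB97M-V/def2-TZVP//B3LYP-D3(BJ)/def2-SVP in the gas phase. The thermal step beyond that leads to a 16.9 kcal/mol barrier in enthalpy above the separated molecules at ωB97M-V/def2-TZVP//B3LYP-D3(BJ)/def2-SVP in the gas phase. The free energy in its simplest form comes out as a 30.5 kcal/mol barrier in free energy (harmonic, 1 atm) above the separated molecules at ωB97M-V/def2-TZVP//B3LYP-D3(BJ)/def2-SVP in the gas phase. Handling the soft vibrations differently yields a 30.7 kcal/mol barrier in free energy (low modes after Grimme, 1 atm) above the separated molecules at ωB97M-V/def2-TZVP//B3LYP-D3(BJ)/def2-SVP in the gas phase. The standard state of a free energy for dissolved species is a fixed reference concentration of one mole per litre for every species, in place of a reference gas pressure. Quoted on that footing, the calculation has a 28.8 kcal/mol barrier in free energy (low modes after Grimme, 1 M) above the separated molecules at ωB97M-V/def2-TZVP//B3LYP-D3(BJ)/def2-SVP in the gas phase.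

What remains is the starting point of the count. The two partners can settle into a complex before they react, and from that zero the optimised structures give a 17.0 kcal/mol barrier in electronic energy above the complex of the two partners at ωB97M-V/def2-TZVP//B3LYP-D3(BJ)/def2-SVP in the gas phase.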